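Which bonds have to be made and broken in `Brc1ccc([C:8]#[N+:3][S-:1])cc1.CS[CH:7]=[CH2:4]>>CS[C@@H:7]1[C:8](c2ccc(Br)cc2)=[N:3][S:1][CH2:4]1`? Two bonds form, C8-C7 and S1-C4, and as drawn no bond breaks outright. As drawn, from left to right, this step is a 1,3-dipolar cycloaddition of a nitrile sulfide to an alkene.

Look at the nitrile sulfide, `[S-:1][N+:3]#[C:8]c1ccc(Br)cc1`, and you find a chain of three atoms: C8, N3 and S1, with a triple bond between C8 and N3. Where are the charges? As drawn, N3 carries a formal plus and S1 a formal minus. C8 carries the one substituent of the chain, a benzene ring with a bromine atom at its para position. S1 stands at the open end and bears nothing further.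

Now the alkene, `[CH2:4]=[CH:7]SC`, which is methyl vinyl sulfide. Its double bond joins C7 and C4. What stands on these two carbons? C7 carries one hydrogen and a methylthio group, attached through that group's sulfur atom. C4 is a methylene end with two hydrogens.

Which end of the chain bonds to which carbon? You can read it off the labels: C8 bonds to C7, the carbon with the methylthio group, and S1 bonds to C4, the methylene end. C7-C4 drops to a single bond. C8-N3 is drawn triple in the reactant and double in the product. The bond between nitrogen and sulfur is drawn single on both sides.

What is new in the product, `CS[C@H:7]1[CH2:4][S:1][N:3]=[C:8]1c1ccc(Br)cc1`? You now have a five-membered ring of C7, C8, N3, S1 and C4, and neither formal charge remains. And what does each reacting atom bear? C7 is a stereocentre with its hydrogen and its methylthio group, C4 is a ring methylene, C8 holds the bromophenyl group, and N3 and S1 have no substituent outside the ring.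

Counted from the separated molecules; in this class two molecules meet at the saddle point; all at B3LYP-D3(BJ)/def2-SVP, geometries and harmonic frequencies too, as ideal gases at 298.15 K and 1 atm each. A Gibbs free energy of activation adds to the electronic barrier the changes in zero-point energy, thermal enthalpy and, times minus the temperature, entropy. In electronic energy 5.7 kcal/mol, in free energy 19.2 kcal/mol: this reaction's correction comes to +13.5 kcal/mol. By itself the entropy term is +13.0 kcal/mol: two molecules that moved freely are one unit at the saddle point, and that motion is now vibration. 491 reactions of the class are counted: their median correction is +13.3 kcal/mol, and four of five run from +12.2 kcal/mol to +14.8 kcal/mol; here it lies inside that range. A margin of 1.5 kcal/mol around the electronic barrier plus 13.3 kcal/mol took in at least four in five of these reactions: keep it for a further reaction. This reaction's own sum, 19.0 kcal/mol, misses the computed 19.2 kcal/mol by 0.2 kcal/mol: inside the margin.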